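Exam question: for the step `[H]/N=[CH:5]/[NH:9]C.CO[C:6](C)=[CH2:8]>>[H]/N=[CH:5]/[CH2:8][C:6](C)(OC)[NH:9]C`, how high is the barrier at each level of theory applied to one set of geometries, and how far do the levels differ for this one saddle point?

The bonds to be made are C8-C5 and C6-N9; the bond to be broken is N9-C5, and C6-C8 drops to a single bond. In the drawn reactants, C5 carries a doubly bonded nitrogen and also N9, which bears a methyl group, while C6 carries a methyl group and a methoxy group and is doubly bonded to the methylene end C8. In the product C5 is joined to C8, and C6 carries N9 beside its methyl and methoxy groups, so N9 has passed from one carbon to the other. The doubly bonded nitrogen on C5 stays as drawn, and the methyl group on N9 stays attached. At the saddle point the reacting atoms C5, N9, C6 and C8 form a ring of four atoms.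

That saddle point and the minima on both sides were optimised at B3LYP-D3(BJ)/def2-SVP in the gas phase; every other level is a single point on those geometries. Two questions stand open. How high is the barrier at the level of the optimisation? And what does each of the other levels give for the same structures, and by how much does each differ from that barrier?

What follows is electronic energy at B3LYP-D3(BJ)/def2-SVP in the gas phase wherever nothing else is named, with each barrier counted from the separated molecules. For this step the calculation finds a barrier of 55.2 kcal/mol in electronic energy above the separated molecules at B3LYP-D3(BJ)/def2-SVP in the gas phase.

One single point keeps the basis set of the optimisation. On those structures it comes to a barrier of 62.9 kcal/mol in electronic energy above the separated molecules at B3LYP/def2-SVP//B3LYP-D3(BJ)/def2-SVP in the gas phase. Two further single points use another basis set. One of them yields a barrier of 61.2 kcal/mol in electronic energy above the separated molecules at M06-2X/def2-TZVP//B3LYP-D3(BJ)/def2-SVP in the gas phase. The other yields a barrier of 59.7 kcal/mol in electronic energy above the separated molecules at ωB97M-V/def2-TZVP//B3LYP-D3(BJ)/def2-SVP in the gas phase.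

Now the shifts, in the same order of levels. Set against B3LYP-D3(BJ)/def2-SVP, B3LYP/def2-SVP//B3LYP-D3(BJ)/def2-SVP raises the barrier, counted from the separated molecules, by 7.7 kcal/mol, both in electronic energy in the gas phase. Next in that order, set against B3LYP-D3(BJ)/def2-SVP, M06-2X/def2-TZVP//B3LYP-D3(BJ)/def2-SVP raises the barrier, counted from the separated molecules, by 6.0 kcal/mol, both in electronic energy in the gas phase. Finally, set against B3LYP-D3(BJ)/def2-SVP, ωB97M-V/def2-TZVP//B3LYP-D3(BJ)/def2-SVP raises the barrier, counted from the separated molecules, by 4.5 kcal/mol, both in electronic energy in the gas phase.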